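Which bonds have to be made and which broken, and between which labelled atoms? Read them off the reaction: `COC(=O)[N-:6]/[N+:7](C)=[N:2]/C.c1csc([C:3]#[CH:4])c1>>COC(=O)[N:6]1[N:7](C)[N:2](C)[CH:4]=[C:3]1c1cccs1`. The step drawn here, read from left to right, is a 1,3-dipolar cycloaddition of an azimine to an alkyne.

You can answer from the drawing alone. Two bonds have to be made: N2-C4 and N6-C3. No bond has to be broken. Two bonds change their order: N2-N7 drops to a single bond, and C4-C3 drops to a double bond.

What is the molecule on the left? It is the azimine, an open chain of three nitrogens: N6, N7 and N2. Take them in turn. N6 carries the formal negative charge and bears a methoxycarbonyl group. N7, in the middle, carries the formal positive charge and bears a methyl group; it is joined to N6 by a single bond and to N2 by a double bond. N2 bears the other methyl group. N6 and N2 are the two ends of the chain, and they take up the new bonds.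

And the partner? It is the alkyne, with C3 and C4 joined by the triple bond. C4 is the open end and bears a hydrogen. C3 bears a thiophene ring, attached through the ring carbon next to sulfur. That ring has five atoms, one of them sulfur. It carries none of the bonds that change.

Which end meets which? As drawn, C3, with its thiophene ring, bonds to N6, the nitrogen with the methoxycarbonyl group. C4, with its hydrogen, bonds to N2, the nitrogen with the methyl group.

What is new in the product? It holds one new five-membered ring, made of three nitrogens in a row and two carbons, with C4-C3 as its double bond and no formal charge on any atom.

In this class two molecules meet at the saddle point; level, geometries and harmonic frequencies: B3LYP-D3(BJ)/def2-SVP; ideal gases, 298.15 K, 1 atm each; barriers count from the separated molecules. Added here are the changes in zero-point energy and thermal enthalpy and the entropy term, which is minus the temperature times the change in entropy. In electronic energy 5.1 kcal/mol, in free energy 19.1 kcal/mol: this reaction's correction comes to +14.0 kcal/mol. Two molecules become one unit at the saddle point, so free motion turns into vibration: the entropy term alone comes to +13.6 kcal/mol. In the 338 reactions counted for this class the median correction is +13.7 kcal/mol, four in five from +12.1 kcal/mol to +14.7 kcal/mol; here it lies inside that range. Among these reactions a correction of +13.7 kcal/mol brought the electronic barrier to the one in free energy, within a margin of 1.6 kcal/mol, in at least four cases in five. This reaction's own sum, 18.8 kcal/mol, misses the computed 19.1 kcal/mol by 0.3 kcal/mol: inside the margin. On the same geometries the more reliable ωB97M-V/def2-TZVP gives this step an electronic barrier of 13.9 kcal/mol.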